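In a discussion of this case it matters first what the forecaster had to work from: the drawn structures of the step `CC[N:5]=[N+:9]=[N-:1].C[C:8]#[C:2]c1ccccn1>>CC[n:5]1[n:9][n:1][c:2](-c2ccccn2)[c:8]1C`, the bonds that change, the level, the medium and the question asked. It could see no number of the calculation, no length, no energy and no orbital. The step drawn here, read from left to right, is a 1,3-dipolar cycloaddition of an azide to an alkyne. Partner A is `CC[N:5]=[N+:9]=[N-:1]`, which bears N1, N5 and N9, and partner B is `C[C:8]#[C:2]c1ccccn1`, which bears C2 and C8. In the drawing, N1 is the terminal nitrogen of the azide, N5 is the nitrogen that bears the ethyl group and N9 stands between them. C2 bears the pyridyl ring and C8 bears the methyl group. Two bonds form, N5-C8 and N1-C2. The product has a five-membered ring that holds three adjacent nitrogens.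

The forecaster reasoned that an internal alkyne would add to an alkyl azide only slowly. It thought the methyl group on C8 would hinder the approach of N5 with its ethyl group. The pyridyl ring on C2 should help the approach of N1, but the forecaster judged that help to be limited. Both partners should have to distort before the new bonds could form. The forecaster guessed a figure for the barrier from these considerations. The two new bonds were expected to differ somewhat in length. N1-C2 should be the shorter and the more advanced, since the forecaster mistook N1 for the stronger nucleophile, which in an azide is the substituted nitrogen N5, and expected help from the pyridyl ring on C2. N5-C8 should trail it, since the forecaster expected the ethyl and methyl groups to get in each other's way. The forecaster concluded that bonds of such lengths and that distortion of both partners would place the transition state midway between reactants and product. It would then be a central transition state, in the forecaster's view.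

Energy is the first question for the calculation. Energies are given in electronic energy at ωB97M-V/def2-TZVP//B3LYP-D3(BJ)/def2-SVP in the gas phase, unless something else is named, and a barrier is counted from the separated molecules. The height of the saddle point can be split into the distortion of each partner and the interaction between them. The 16.6 kcal/mol of electronic energy to distort partner A, the 11.7 kcal/mol of electronic energy to distort partner B and the electronic interaction energy of -13.4 kcal/mol between them add up to the barrier of 14.9 kcal/mol in electronic energy above the separated molecules at B3LYP-D3(BJ)/def2-SVP in the gas phase. With the energies of the stated convention, the step has a barrier in electronic energy above the separated molecules at ωB97M-V/def2-TZVP//B3LYP-D3(BJ)/def2-SVP in the gas phase that comes to 20.5 kcal/mol. The blind forecast of 25.5 kcal/mol for the barrier in electronic energy above the separated molecules at ωB97M-V/def2-TZVP//B3LYP-D3(BJ)/def2-SVP in the gas phase lies 5.0 kcal/mol over the calculated value. The step as a whole comes with a -79.3 kcal/mol reaction energy in electronic energy between the separate, relaxed molecules of the two sides at ωB97M-V/def2-TZVP//B3LYP-D3(BJ)/def2-SVP in the gas phase.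

The frontier orbitals of the separate partners come next. Partner A has the HOMO of partner A at -7.0 eV at B3LYP-D3(BJ)/def2-SVP and the LUMO of partner A at -0.7 eV at B3LYP-D3(BJ)/def2-SVP. Partner B has the HOMO of partner B at -6.5 eV at B3LYP-D3(BJ)/def2-SVP and the LUMO of partner B at -1.2 eV at B3LYP-D3(BJ)/def2-SVP. The gap from the HOMO of partner A to the LUMO of partner B at B3LYP-D3(BJ)/def2-SVP, 5.8 eV, and the gap from the HOMO of partner B to the LUMO of partner A at B3LYP-D3(BJ)/def2-SVP, 5.8 eV, are about the same.

Geometry comes next, beginning at the nitrogen that bears the ethyl group. The optimised transition state has N5-C8 measuring 2.23 Å at the transition state. The forecast of 2.30 Å for N5-C8 is 0.07 Å longer than the calculated value and counts as a hit. At the other end of the azide, the structure shows N1-C2 measuring 2.24 Å. The forecast of 2.15 Å for N1-C2 is 0.09 Å shorter than the calculated value and counts as a hit. The finished ring has N5-C8 measuring 1.36 Å at the product end of the path and N1-C2 measuring 1.37 Å.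

A second measure of the saddle point comes from the electrons. By bond order is meant the Wiberg bond order in the IAO basis, by charge the IAO charge, at B3LYP-D3(BJ)/def2-SVP. The forming bonds carry an N5-C8 bond order of 0.25 at the transition state and an N1-C2 bond order of 0.27. Within the partners the calculation has an N5-N9 bond order of 1.47, an N9-N1 bond order of 2.13 and a C8-C2 bond order of 2.43. The partners carry a net charge of 0.00 e on partner A at the transition state and a net charge of 0.00 e on partner B at the transition state.

The course of the path comes last. Along the path the bonds change in one stage. The two forming bonds have made 20% of their change in bond order on average at the transition state. The blind forecast that the transition state would be central does not hold: this is an early transition state.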